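The starting structure `O=[C:7]1[CH:5]=[C:4](Cl)[C@@H:6]1C1OCCO1` is a four-membered ring with a carbonyl group, a chlorine on the ring double bond and a dioxolane ring as its substituent. In the labels used here, C7 is the carbonyl carbon, C5 bears a hydrogen and is double-bonded to C4, and C4 bears the chlorine. C6 bears a hydrogen and the dioxolanyl group, and it is bonded to both C4 and C7. The second path starts from `O=[C:7]1[CH:5]=[C:4](Cl)[C@H:6]1C1OCCO1`, drawn with the opposite configuration at C6. The two drawings are mirror images, and either enantiomer can take either path.

For the E-alkene path the labelled reaction is `O=[C:7]1[CH:5]=[C:4](Cl)[C@@H:6]1C1OCCO1>>O=[C:7]=[CH:5]/[C:4](Cl)=[CH:6]\C1OCCO1`. The bond changes are the same on both paths: C7-C6 breaks, C7-C5 rises to a double bond, C4-C6 rises to a double bond, and C5-C4 drops to a single bond. Each product is a vinylketene, with C7 and C5 in the ketene unit. The fork lies in the geometry of the new alkene, and the paths take their names from it. The E-alkene `O=[C:7]=[CH:5]/[C:4](Cl)=[CH:6]\C1OCCO1` has the dioxolanyl group on C6 cis to C5 and trans to the chlorine. The Z-alkene `O=[C:7]=[CH:5]/[C:4](Cl)=[CH:6]/C1OCCO1` has that group trans to C5 and cis to the chlorine.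

The forecaster pictured a conrotatory opening in which the group on C6 would turn inward toward the forming ketene on the E-alkene path. On the Z-alkene path that group would turn outward, away from the ketene. The forecaster judged the group a saturated substituent with no low-lying pi acceptor orbital. It mistakenly thought that the oxygen lone pairs would make the group a mild donor at the breaking bond, when in fact the oxygens are separated from C6 by a saturated carbon and withdraw electrons inductively. It reasoned that the electrons of the breaking C7-C6 bond would swing toward the inward position and repel filled orbitals placed there. Inward rotation should also press the group against the hydrogen on C5 (here the forecaster was probably mistaken, as that hydrogen points away from the group, on the far corner of the ring) and against C7, while outward rotation should move it into open space. The forecaster thought that the chlorine beside the group in the Z-alkene would be a smaller penalty. The forecaster argued that the chlorine on C4 would not discriminate between the paths. The forecaster expected that the Z-alkene path would have the lower barrier, and it guessed a gap of the size that one saturated substituent would give.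

Energies are given in electronic energy at ωB97M-V/def2-TZVP//B3LYP-D3(BJ)/def2-SVP in the gas phase, unless something else is named, and a barrier is counted from the reactant at its lowest located minimum. On the ordering of the two paths, the blind forecast that the Z-alkene path would have the lower barrier holds: the barrier in electronic energy above the reactant at its lowest located minimum at ωB97M-V/def2-TZVP//B3LYP-D3(BJ)/def2-SVP in the gas phase on the E-alkene path, 29.0 kcal/mol, is higher than that on the Z-alkene path, 27.2 kcal/mol. The size of the gap is the second matter: the blind forecast of 3.0 kcal/mol for the gap by which the Z-alkene path would lie below the other, both barriers taken in electronic energy above the reactant at its lowest located minimum at ωB97M-V/def2-TZVP//B3LYP-D3(BJ)/def2-SVP in the gas phase, came out 1.2 kcal/mol too large, which counts as a hit.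

Stated as a difference, the barrier in electronic energy above the reactant at its lowest located minimum at ωB97M-V/def2-TZVP//B3LYP-D3(BJ)/def2-SVP in the gas phase of the E-alkene path lies 1.8 kcal/mol above that of the Z-alkene path. The Z-alkene path is favoured over the E-alkene path, of the paths computed.

What sets the two transition states apart? Charges are IAO charges and bond orders are Wiberg bond orders in the IAO basis, at B3LYP-D3(BJ)/def2-SVP. The bond that breaks on both paths comes next: C7-C6 at the Z-alkene transition state, 2.14 Å, is shorter than that bond at the E-alkene transition state, 2.18 Å. As for position on the path, the Z-alkene transition state is central, and the E-alkene transition state is late.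

The two ends of the breaking bond can be read as well. At the carbonyl end the optimised structures carry C7 with a charge of 0.41 e at the Z-alkene transition state and C7 with a charge of 0.43 e at the E-alkene transition state. At the other end, the charge on C6 at the Z-alkene transition state, -0.26 e, and that at the E-alkene transition state, -0.28 e, are about the same.

Turning to the products, the reaction energy in electronic energy between the separate, relaxed molecules of the two sides at ωB97M-V/def2-TZVP//B3LYP-D3(BJ)/def2-SVP in the gas phase on the Z-alkene path, 0.7 kcal/mol, and that on the E-alkene path, 0.4 kcal/mol, are about the same. Another pair of barriers belongs beside these: the barrier in electronic energy above the reactant at its lowest located minimum at B3LYP-D3(BJ)/def2-SVP in the gas phase on the Z-alkene path, 24.7 kcal/mol, and that on the E-alkene path, 25.7 kcal/mol, are about the same.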